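Read the drawing for what sits at the reacting atoms: `O=[C:3]=[CH:7]Br.C[Si](C)(C)OC[CH:4]=[O:6]>>C[Si](C)(C)OC[C@H:4]1[C@@H:7](Br)[C:3](=O)[O:6]1`. On the left stands a bromoketene, `O=[C:3]=[CH:7]Br`. Its C7 carries a bromine and a hydrogen and is joined by a double bond to C3. Besides C7, the carbon C3 carries just the ketene oxygen, which has no label and is doubly bonded. The partner is an aldehyde, `C[Si](C)(C)OC[CH:4]=[O:6]`. Its carbonyl carbon C4 carries a hydrogen and a methylene group, and its double bond runs to O6. The methylene group sits directly next to C4 and bears an oxygen, and that oxygen bears a silicon with three methyl groups, making a trimethylsilyl ether. The bromine thus stands directly on a reacting carbon of the ketene, while the silyl ether oxygen stands two bonds out from the reacting carbon of the aldehyde.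

As drawn, from left to right, this step is a [2+2] cycloaddition of a ketene with a carbonyl compound to a beta-lactone.

Now trace the atoms from left to right. Two bonds form. C7-C4 joins the two carbons that carry substituents, and C3-O6 joins the central ketene carbon to the aldehyde oxygen. No bond is drawn as breaking outright. C7-C3 drops to a single bond, and C4-O6 drops to a single bond. The product is `C[Si](C)(C)OC[C@H:4]1[C@@H:7](Br)[C:3](=O)[O:6]1`, and it has a four-membered ring of three carbons and one oxygen. Going round that ring, O6 is bonded to C3, C3 to C7, C7 to C4, and C4 back to O6. C3 keeps its unlabelled oxygen as the carbonyl group of the lactone. C7 keeps its bromine and its hydrogen, and C4 keeps its hydrogen and its side chain. The chain of methylene group, oxygen and trimethylsilyl group comes through unchanged as drawn. Both C4 and C7 are drawn with a defined configuration in the product, and the bromine and the side chain stand on these two neighbouring ring carbons.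

Counted from the complex of the two partners, the energies are electronic, at B3LYP-D3(BJ)/def2-SVP in the gas phase; how far a bond has come is measured by the share made of its change in Wiberg bond order from end to end of the path. This step's barrier is 20.4 kcal/mol and its reaction energy -29.7 kcal/mol. The saddle point has C7-C4 at 2.34 Å (bond order 0.27) and C3-O6 at 1.75 Å (bond order 0.46). The 342 steps of its class, computed alike, have a median of 34% for how far the two forming bonds have come at the saddle point, and eight of ten lie between 29% and 41%; here it is 35% on the mean: this step lies inside that span. Cut in two at their median reaction energy, -30.7 kcal/mol, these steps part so: the more downhill half has its saddle points at a median of 32%, the other half at 36%: 4 points apart, the more downhill half the less far along, but step by step the tie is weak (a correlation of +0.33 between reaction energy and progress; under +0.50): in this class the two halves do not part clearly; this step is of the less downhill half. Three classes, computed alike and ordered by their median reaction energies, each with that median and, behind it, the median of how far the bonds have come at its saddle points: a 1,3-dipolar cycloaddition of a nitrone to an alkyne, 223 steps: -43.3 kcal/mol, 31%; this step's class, 342 steps: -30.7 kcal/mol, 34%; a [1,5]-sigmatropic hydrogen shift, 508 steps: -3.4 kcal/mol, 49%. On a next step of this step's class allow for 7 points to either side of the class's median: eight of ten or more of its steps lie within that.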